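The reactant `Cl[C:7]1=[C:6](c2ncco2)[O:9][C:4](=[O:1])[C:8]1=[O:2]` is built on a five-membered ring. C4 carries the carbonyl oxygen O1 and sits between the ring oxygen O9 and C8, which carries a second carbonyl oxygen, O2. C7 bears the chlorine and is doubly bonded to C6, which bears the oxazolyl group and is joined to O9. The step is drawn as `Cl[C:7]1=[C:6](c2ncco2)[O:9][C:4](=[O:1])[C:8]1=[O:2]>>[O+:1]#[C-:4].Cl[C:7]([C:6](c1ncco1)=[O:9])=[C:8]=[O:2]`. The step drawn here, read from left to right, is a loss of carbon monoxide from a furan-2,3-dione to an alpha-oxoketene. Two bonds break, O9-C4 and C4-C8, and C4 departs with O1. In the drawn products, O9-C6 rises to a double bond, C8-C7 rises to a double bond, C4-O1 rises to a triple bond, and C7-C6 drops to a single bond.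

The forecaster reasoned that C4-C8 would be the weak point of the ring because it joined two carbonyl carbons. It reasoned that breaking O9-C4 first would create a high-energy acylium and alkoxide pair, mistaking for an alkoxide what would be an enolate conjugated with the C8 carbonyl. The forecaster expected C4-C8 to change ahead of O9-C4. The path should then run in two stages, with carbon-carbon stretching in the first and the carbon-oxygen bond snapping in the second. The forecaster judged that the transition state would be central, with the pi rearrangement half complete. The forecaster reasoned that the chlorine on C7 and the oxazolyl group on C6 would stabilise the developing ketene. It thought that this would lower the barrier somewhat.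

The level is B3LYP-D3(BJ)/def2-SVP in the gas phase and the energies are given in electronic energy, unless something else is named; a barrier is counted from the minimum at the reactant end of the path. Bond orders are Wiberg bond orders in the IAO basis and charges are IAO charges. The bonds to watch are O9-C4 and C4-C8: 3% into the stretch of the path in which the bonds change, the electronic energy at B3LYP-D3(BJ)/def2-SVP in the gas phase stands at 6.2 kcal/mol above the minimum at the reactant end of the path; O9-C4 is 1.50 Å long (bond order 0.86), C4-C8 is 1.62 Å long (0.83).

Do the two breaking bonds change together or one after the other? The blind forecast that C4-C8 would change before O9-C4 along the path does not hold: along the path O9-C4 changes before C4-C8. O9-C4 reaches half of its change at 25% of the stretch of the path in which the bonds change, and C4-C8 reaches half of its change at 43% of that stretch. As to the profile, the blind forecast that the path would run in two stages does not hold: the path runs in one stage.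

Where does the transition state lie? The transition state comes at 55% of the stretch of the path in which the bonds change. The blind forecast that the transition state would be central does not hold: judged by how far the bond changes have come, the transition state is late.

How high is the transition state? The climb comes out as a 33.5 kcal/mol barrier in electronic energy above the minimum at the reactant end of the path at B3LYP-D3(BJ)/def2-SVP in the gas phase. Beside it stands a 32.2 kcal/mol barrier in electronic energy above the minimum at the reactant end of the path at ωB97M-V/def2-TZVP//B3LYP-D3(BJ)/def2-SVP in the gas phase. The blind forecast of 32.0 kcal/mol for the barrier in electronic energy above the minimum at the reactant end of the path at B3LYP-D3(BJ)/def2-SVP in the gas phase lies 1.5 kcal/mol under the calculated value and counts as a hit.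

For C4 and its two neighbours O9 and C8, 55% into the stretch of the path in which the bonds change, the electronic energy at B3LYP-D3(BJ)/def2-SVP in the gas phase stands at 33.5 kcal/mol above the minimum at the reactant end of the path; O9-C4 is 2.16 Å long (bond order 0.19), C4-C8 is 2.16 Å long (0.29). At 55% of that stretch the path is not yet at its end: the energy there lies 9.9 kcal/mol above the minimum at the product end of the path. The calculation finds a reaction energy in electronic energy between the minima at the two ends of the path at B3LYP-D3(BJ)/def2-SVP in the gas phase that comes to 23.6 kcal/mol. With the geometries unchanged, a better level, ωB97M-V/def2-TZVP, gives this step a reaction energy of +16.6 kcal/mol.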